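Four bonds are at stake in `C[O:1][C@H:6]1C[O:7][C@H:4]1C>>C[O:1][C@H:4](C)[C@H:6]1C[O:7]1`: O1-C4 and C6-O7 form, O7-C4 and O1-C6 break. In this step, as in every member of its class, two carbon-oxygen bonds form and two carbon-oxygen bonds break; the members are steps that start from one molecule, all from two public data sets and recomputed here. For the class it counts which bonds change and which of them share an atom, nothing else in the molecule; no member has more than 9 non-hydrogen atoms. The reactant `C[O:1][C@H:6]1C[O:7][C@H:4]1C` is an oxetane, a saturated ring of four atoms: O7, C4, C6 and one methylene carbon. O7 is the ring's one oxygen, bonded to C4 and to the methylene carbon. C4 and C6 are bonded to each other in the ring. C4 carries a methyl group and one hydrogen. C6 carries one hydrogen and the methoxy group, attached through O1, and its other ring neighbour is the methylene carbon. O1 bears a methyl group as well as C6. Reactant and product are both neutral, with no formal charge on any atom. The product `C[O:1][C@H:4](C)[C@H:6]1C[O:7]1` is an epoxide: the new C6-O7 bond closes a ring of three atoms made up of C6, O7 and the methylene carbon. C4 stands outside that ring and now bears the methoxy oxygen O1, beside its methyl group and its hydrogen. At the saddle point the reacting atoms O1, C4, O7 and C6 form a ring of four atoms. Gas phase, electronic energies, barriers from the minimum at the reactant end of the path; the geometries come from B3LYP-D3(BJ)/def2-SVP. This step's barrier reads 78.5 kcal/mol at B3LYP-D3(BJ)/def2-SVP and 81.4 kcal/mol at ωB97M-V/def2-TZVP, a move by +2.9 kcal/mol. Its class, 127 steps computed alike, has a median of +3.4 kcal/mol for that change, with eight of ten from +0.9 kcal/mol to +5.3 kcal/mol: this step lies inside that span. Take the barrier at B3LYP-D3(BJ)/def2-SVP of a next step computed alike and add the median of its class; the barrier at ωB97M-V/def2-TZVP should lie within 2.5 kcal/mol of that: the sum lay that near in eight of ten or more of the steps counted. With nothing added this step's barriers at B3LYP-D3(BJ)/def2-SVP and at ωB97M-V/def2-TZVP lie 2.9 kcal/mol apart; with the median added the sum reads 81.9 kcal/mol and misses by 0.5 kcal/mol: within the allowance. This step is itself among the 127 steps counted.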